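Two molecules stand at the start, `N#Cc1cccc([N:4]=[N+:7]=[N-:5])c1` and `C[Se][CH:1]=[CH2:6]`. On the azide side, N4 carries an aromatic ring that also bears a cyano group, N7 is the middle nitrogen of the chain, and N5 is its terminal atom. On the alkene side, C1 carries a selenium atom with a methyl group on it, and C6 is the methylene end of the double bond. The reaction as drawn joins them: `N#Cc1cccc([N:4]=[N+:7]=[N-:5])c1.C[Se][CH:1]=[CH2:6]>>C[Se][C@H:1]1[N:5]=[N:7][N:4](c2cccc(C#N)c2)[CH2:6]1`

As drawn, from left to right, this step is a 1,3-dipolar cycloaddition of an azide to an alkene.

Which bonds must change? N4-C6 forms and N5-C1 forms. The nitrogen that carries the aromatic ring therefore ends up on the methylene carbon, and the terminal nitrogen ends up on the carbon that carries selenium. C6-C1 drops to a single bond, and N4-N7 drops to a single bond as well.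

Where was the saddle point of this step found? It and the minima on both sides were optimised at B3LYP-D3(BJ)/def2-SVP in the gas phase, and at that saddle point the reacting atoms form a ring of five atoms.

How high is the barrier at the level of the geometry, and where do the products lie? The setting, unless another is named: electronic energy, B3LYP-D3(BJ)/def2-SVP, the gas phase, with a barrier measured from the separated molecules. The calculation gives a barrier of 14.7 kcal/mol at B3LYP-D3(BJ)/def2-SVP in the gas phase, in electronic energy, above the separated molecules. For the step from left to right it has a -29.3 kcal/mol reaction energy at B3LYP-D3(BJ)/def2-SVP in the gas phase, in electronic energy, between the separate, relaxed molecules of the two sides.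

What becomes of these two numbers at other levels? Each level from here on is a single point on the structures already optimised, and each is set against the level of the geometry.

What does B3LYP/6-31G(d) give? This single point returns a barrier of 19.2 kcal/mol at B3LYP/6-31G(d)//B3LYP-D3(BJ)/def2-SVP in the gas phase, in electronic energy, above the separated molecules. The two sides of the step are separated by a -24.2 kcal/mol reaction energy at B3LYP/6-31G(d)//B3LYP-D3(BJ)/def2-SVP in the gas phase, in electronic energy, between the separate, relaxed molecules of the two sides. From B3LYP-D3(BJ)/def2-SVP to B3LYP/6-31G(d)//B3LYP-D3(BJ)/def2-SVP the barrier, counted from the separated molecules, rises by 4.5 kcal/mol; both barriers are in electronic energy in the gas phase.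

The basis set stays for the next question: what does B3LYP-D3(BJ)/6-31G(d) give? The saddle point now comes out with a barrier of 12.5 kcal/mol at B3LYP-D3(BJ)/6-31G(d)//B3LYP-D3(BJ)/def2-SVP in the gas phase, in electronic energy, above the separated molecules. The step as drawn has a -31.9 kcal/mol reaction energy at B3LYP-D3(BJ)/6-31G(d)//B3LYP-D3(BJ)/def2-SVP in the gas phase, in electronic energy, between the separate, relaxed molecules of the two sides. From B3LYP-D3(BJ)/def2-SVP to B3LYP-D3(BJ)/6-31G(d)//B3LYP-D3(BJ)/def2-SVP the barrier, counted from the separated molecules, falls by 2.2 kcal/mol; both barriers are in electronic energy in the gas phase.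

Then comes another functional, on the basis set of the geometry's own level. What does PBE0-D3(BJ)/def2-SVP give? Its single point has a barrier of 14.7 kcal/mol at PBE0-D3(BJ)/def2-SVP//B3LYP-D3(BJ)/def2-SVP in the gas phase, in electronic energy, above the separated molecules. Between the two sides stands a -36.8 kcal/mol reaction energy at PBE0-D3(BJ)/def2-SVP//B3LYP-D3(BJ)/def2-SVP in the gas phase, in electronic energy, between the separate, relaxed molecules of the two sides. From B3LYP-D3(BJ)/def2-SVP to PBE0-D3(BJ)/def2-SVP//B3LYP-D3(BJ)/def2-SVP the barrier, counted from the separated molecules, moves by 0.0 kcal/mol: the two values count as about the same; both barriers are in electronic energy in the gas phase.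

One further functional remains, on that basis set again. What does ωB97X-D/def2-SVP give? The calculation here arrives at a barrier of 19.4 kcal/mol at ωB97X-D/def2-SVP//B3LYP-D3(BJ)/def2-SVP in the gas phase, in electronic energy, above the separated molecules. For the products it returns a -35.1 kcal/mol reaction energy at ωB97X-D/def2-SVP//B3LYP-D3(BJ)/def2-SVP in the gas phase, in electronic energy, between the separate, relaxed molecules of the two sides. From B3LYP-D3(BJ)/def2-SVP to ωB97X-D/def2-SVP//B3LYP-D3(BJ)/def2-SVP the barrier, counted from the separated molecules, rises by 4.7 kcal/mol; both barriers are in electronic energy in the gas phase.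

That functional also comes with a second basis set. What does ωB97X-D/def2-TZVP give? The saddle point stands at a barrier of 23.1 kcal/mol at ωB97X-D/def2-TZVP//B3LYP-D3(BJ)/def2-SVP in the gas phase, in electronic energy, above the separated molecules. The products stand at a -28.8 kcal/mol reaction energy at ωB97X-D/def2-TZVP//B3LYP-D3(BJ)/def2-SVP in the gas phase, in electronic energy, between the separate, relaxed molecules of the two sides. From B3LYP-D3(BJ)/def2-SVP to ωB97X-D/def2-TZVP//B3LYP-D3(BJ)/def2-SVP the barrier, counted from the separated molecules, rises by 8.4 kcal/mol; both barriers are in electronic energy in the gas phase.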